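Two bonds have to be made in `CC(=O)[C:3]#[N+:6][S-:1].COC[C:2](c1ncco1)=[O:9]>>COC[C@:2]1(c2ncco2)[C:3](C(C)=O)=[N:6][S:1][O:9]1`: C3-C2 and S1-O9. Read the drawing from the left. C3 carries the acetyl group and is triply bonded to N6, N6 bears the plus charge, and S1, at the end of that chain, bears the minus charge. C2 is the carbonyl carbon of the other partner, with a methoxymethyl group and an oxazole ring on it, and O9 is its oxygen. No bond is drawn as broken outright, but C2-O9 drops to a single bond, and C3-N6 is drawn as a double bond in the product. C3, N6, S1, O9 and C2 end up in one five-membered ring, with the acetyl group still on C3.

The step drawn here, read from left to right, is a 1,3-dipolar cycloaddition of a nitrile sulfide to a carbonyl group. This way round is one of two ways in which these two partners could add; calculation alone does not settle which way such partners take in an experiment.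

For anyone planning around this step, two things are open. How high is the barrier to closing that ring? And how much does the number depend on the level chosen?

The saddle point and the minima on both sides were optimised at B3LYP-D3(BJ)/def2-SVP, and every other level is a single point on those geometries. Energies are given in electronic energy at B3LYP-D3(BJ)/def2-SVP in the gas phase and a barrier is counted from the separated molecules, unless something else is named.

The level that found the geometry gives the step a barrier of 12.7 kcal/mol in electronic energy above the separated molecules at B3LYP-D3(BJ)/def2-SVP in the gas phase. The first single point on those structures shows a barrier of 22.6 kcal/mol in electronic energy above the separated molecules at B3LYP/6-31G(d)//B3LYP-D3(BJ)/def2-SVP in the gas phase. The second brings a barrier of 13.0 kcal/mol in electronic energy above the separated molecules at B3LYP-D3(BJ)/6-31G(d)//B3LYP-D3(BJ)/def2-SVP in the gas phase. The third, on the same basis set, comes out with a barrier of 17.8 kcal/mol in electronic energy above the separated molecules at M06-2X/6-31G(d)//B3LYP-D3(BJ)/def2-SVP in the gas phase. The fourth has a barrier of 19.6 kcal/mol in electronic energy above the separated molecules at ωB97X-D/6-311+G(d,p)//B3LYP-D3(BJ)/def2-SVP in the gas phase. The fifth closes the series with a barrier of 17.3 kcal/mol in electronic energy above the separated molecules at ωB97M-V/def2-TZVP//B3LYP-D3(BJ)/def2-SVP in the gas phase.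

How do the two sides of the step stand against each other in energy? The level of the geometry shows a reaction energy that comes to -20.2 kcal/mol in electronic energy between the separate, relaxed molecules of the two sides at B3LYP-D3(BJ)/def2-SVP in the gas phase, and the first single point shows a reaction energy that comes to -10.7 kcal/mol in electronic energy between the separate, relaxed molecules of the two sides at B3LYP/6-31G(d)//B3LYP-D3(BJ)/def2-SVP in the gas phase. The second single point has a reaction energy that comes to -20.2 kcal/mol in electronic energy between the separate, relaxed molecules of the two sides at B3LYP-D3(BJ)/6-31G(d)//B3LYP-D3(BJ)/def2-SVP in the gas phase, and the third has a reaction energy that comes to -26.5 kcal/mol in electronic energy between the separate, relaxed molecules of the two sides at M06-2X/6-31G(d)//B3LYP-D3(BJ)/def2-SVP in the gas phase. The fourth gives a reaction energy that comes to -21.9 kcal/mol in electronic energy between the separate, relaxed molecules of the two sides at ωB97X-D/6-311+G(d,p)//B3LYP-D3(BJ)/def2-SVP in the gas phase, and the fifth gives a reaction energy that comes to -32.8 kcal/mol in electronic energy between the separate, relaxed molecules of the two sides at ωB97M-V/def2-TZVP//B3LYP-D3(BJ)/def2-SVP in the gas phase.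

Now back to the barrier, one single point at a time, in the same order. For the first, set against B3LYP-D3(BJ)/def2-SVP, B3LYP/6-31G(d)//B3LYP-D3(BJ)/def2-SVP raises the barrier, counted from the separated molecules, by 9.9 kcal/mol; both barriers are in electronic energy in the gas phase. For the second, set against B3LYP-D3(BJ)/def2-SVP, B3LYP-D3(BJ)/6-31G(d)//B3LYP-D3(BJ)/def2-SVP moves the barrier, counted from the separated molecules, by 0.3 kcal/mol: the two values count as about the same; both barriers are in electronic energy in the gas phase. For the third, set against B3LYP-D3(BJ)/def2-SVP, M06-2X/6-31G(d)//B3LYP-D3(BJ)/def2-SVP raises the barrier, counted from the separated molecules, by 5.1 kcal/mol; both barriers are in electronic energy in the gas phase. For the fourth, set against B3LYP-D3(BJ)/def2-SVP, ωB97X-D/6-311+G(d,p)//B3LYP-D3(BJ)/def2-SVP raises the barrier, counted from the separated molecules, by 6.9 kcal/mol; both barriers are in electronic energy in the gas phase. For the fifth, set against B3LYP-D3(BJ)/def2-SVP, ωB97M-V/def2-TZVP//B3LYP-D3(BJ)/def2-SVP raises the barrier, counted from the separated molecules, by 4.6 kcal/mol; both barriers are in electronic energy in the gas phase.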